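I begin with the drawing: `c1cc(Cl)cc2c1sc(C(=O)N1CC([N:6]3CC(C3)NC(c3sccn3)=O)C1)c2C.C[CH2:3][Br:7]>>Cc1c(C(=O)N2CC([N@+:6]3([CH2:3]C)C[C@@H](NC(=O)c4nccs4)C3)C2)sc2ccc(Cl)cc12.[Br-:7]`. The substrate holds two four-membered rings, linked by one bond. N6 is the nitrogen of one of them. It has three carbon neighbours and no hydrogen: two ring methylene carbons and one carbon of the other ring. In the bromoethane, C3 is the methylene carbon. It bears Br7 and a methyl group. In the product, N6 carries four carbons and a formal positive charge. Br7 stands alone as bromide. Two bonds change: N6-C3 forms and C3-Br7 breaks.

The drawing shows an SN2 attack on an alkyl halide by a tertiary amine.

One saddle point belongs to this step. How high is its barrier? Which number do I get when I change the kind of energy? Which number do I get when I change the zero?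

I fix my convention now: gas-phase electronic energy is meant, measured from the separate molecules, except where stated. The origin of both energies and geometries is OrbMol v2, which is a neural network potential. For the step as drawn, the computation shows a barrier that comes to 26.8 kcal/mol in electronic energy above the separated molecules. A single initial conformer stands behind the barrier.

Next I take up the kind of energy. Here I go directly from bare electronic energy to free energy. Low modes after Grimme means that each vibration's entropy lies between that of a harmonic oscillator and that of a free rotor, the softer the vibration the closer to the rotor, while zero-point energy and enthalpy stay harmonic. The same saddle point now carries a barrier that comes to 40.7 kcal/mol in free energy (1 atm, 298 K, low modes after Grimme) above the isolated molecules. On the scale of free energy, the barrier from the separate molecules lies 13.9 kcal/mol higher than in electronic energy.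

Now I take up the zero. Two partners offer two places to count from. I return to bare electronic energy and move the zero. The same saddle point now carries a barrier that comes to 30.9 kcal/mol in electronic energy above the complex of the two partners. Counting from the complex of both partners instead of the separated molecules puts 4.1 kcal/mol on the electronic barrier. I make the same move in free energy. There I write down a barrier that comes to 32.7 kcal/mol in free energy above the complex of the two partners. The potential imitates ωB97M-V with def2-TZVPD.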